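`[CH2:2]=[S+:1][O-:5].C/[CH:4]=[CH:8]\c1cccc([N+](=O)[O-])c1`

Let us start with what sits where on the board. The carbon C2 is a methylene end on sulfur S1, and S1 also carries the oxygen O5. In the alkene, C4 bears a methyl group, and C8 bears a benzene ring with a nitro group in the meta position. We write the step out: `[CH2:2]=[S+:1][O-:5].C/[CH:4]=[CH:8]\c1cccc([N+](=O)[O-])c1>>C[C@H:4]1[O:5][S:1][CH2:2][C@H:8]1c1cccc([N+](=O)[O-])c1`. Two bonds form, C2-C8 and O5-C4, and a five-membered ring of C4, O5, S1, C2 and C8 closes. The bonds C2-S1 and C8-C4 each drop to a single bond. The step drawn here, read from left to right, is a 1,3-dipolar cycloaddition of a sulfine (a thiocarbonyl oxide) to an alkene.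

What would a forecaster make of the climb from these drawings alone? The forecaster took the sulfine carbon for the nucleophilic end (probably a mistake, as that end is usually the oxygen) and reasoned that the meta nitro group would make the alkene a somewhat better acceptor for this carbon. That should lower the barrier a little. It reasoned that the conjugation of alkene and ring would be broken in the product, and that this would raise the barrier. The forecaster concluded that its barrier should come from the balance of these two effects. For the reaction energy, the forecaster argued that the product's sulfur-oxygen single bond would be weak. It reasoned that the lost conjugation would likewise limit the energy released.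

Before we put any height on the board, one convention: energies are given in electronic energy at ωB97M-V/def2-TZVP//B3LYP-D3(BJ)/def2-SVP in the gas phase, unless something else is named, and a barrier is counted from the separated molecules. The climb to the saddle point comes to a barrier of 20.1 kcal/mol in electronic energy above the separated molecules at ωB97M-V/def2-TZVP//B3LYP-D3(BJ)/def2-SVP in the gas phase. The blind forecast of 17.0 kcal/mol for the barrier in electronic energy above the separated molecules at ωB97M-V/def2-TZVP//B3LYP-D3(BJ)/def2-SVP in the gas phase lies 3.1 kcal/mol under the calculated value.

Electronic energy is our starting kind. Zero-point energy is the vibrational energy that every molecule retains in the lowest level of each of its vibrations. With that term included, the saddle point stands at a barrier of 21.7 kcal/mol in electronic energy with zero-point energy above the separated molecules at ωB97M-V/def2-TZVP//B3LYP-D3(BJ)/def2-SVP in the gas phase. Enthalpy comes next, with a barrier of 21.0 kcal/mol in enthalpy above the separated molecules at ωB97M-V/def2-TZVP//B3LYP-D3(BJ)/def2-SVP in the gas phase. We turn to free energy and write down a barrier of 34.6 kcal/mol in free energy (harmonic, 1 atm) above the separated molecules at ωB97M-V/def2-TZVP//B3LYP-D3(BJ)/def2-SVP in the gas phase. Treating the low modes after Grimme, we write a barrier of 35.0 kcal/mol in free energy (low modes after Grimme, 1 atm) above the separated molecules at ωB97M-V/def2-TZVP//B3LYP-D3(BJ)/def2-SVP in the gas phase. A change of standard state leaves us with a barrier of 33.1 kcal/mol in free energy (low modes after Grimme, 1 M) above the separated molecules at ωB97M-V/def2-TZVP//B3LYP-D3(BJ)/def2-SVP in the gas phase.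

Every count up to here starts from the separated molecules. The two partners also form a complex, and that minimum is a zero of its own. From the complex we find a barrier of 26.6 kcal/mol in electronic energy above the complex of the two partners at ωB97M-V/def2-TZVP//B3LYP-D3(BJ)/def2-SVP in the gas phase. The free-energy count from that same zero stands at a barrier of 28.5 kcal/mol in free energy (low modes after Grimme, 1 M) above the complex of the two partners at ωB97M-V/def2-TZVP//B3LYP-D3(BJ)/def2-SVP in the gas phase.

Where does the step lead? The two sides show a -38.3 kcal/mol reaction energy in electronic energy between the separate, relaxed molecules of the two sides at ωB97M-V/def2-TZVP//B3LYP-D3(BJ)/def2-SVP in the gas phase. The blind forecast of -30.0 kcal/mol for the reaction energy in electronic energy between the separate, relaxed molecules of the two sides at ωB97M-V/def2-TZVP//B3LYP-D3(BJ)/def2-SVP in the gas phase lies 8.3 kcal/mol over the calculated value. The path itself ends with a -31.2 kcal/mol reaction energy in electronic energy between the minima at the two ends of the path at ωB97M-V/def2-TZVP//B3LYP-D3(BJ)/def2-SVP in the gas phase.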